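The forecaster's first thought on seeing the two structures, as we have them here on the board, would be that a three-atom unit adds across an alkene to close a five-membered ring. Let us draw what anyone can read off. The reaction is `COC(=O)[CH:7]=[N+:6]=[N-:4].NC(=O)[CH:2]=[CH2:9]>>COC(=O)[C@H:7]1[N:6]=[N:4][C@@H:2](C(N)=O)[CH2:9]1`. To fix the names, partner A is `COC(=O)[CH:7]=[N+:6]=[N-:4]`, which bears N4, N6 and C7, and partner B is `[CH2:9]=[CH:2]C(N)=O`, which bears C2 and C9. C7 carries the ester group, N6 sits in the middle, and N4 is the terminal nitrogen. In the alkene, C2 carries the amide group and C9 is the methylene end. C7-C9 forms and N4-C2 forms, so the product ring holds C7, N6, N4, C2 and C9.

Now the forecaster's reasoning, retold briefly. The forecaster reasoned that both molecules carry a carbonyl substituent, so that the electronic match between them should be a weakened one. It reasoned that the ester would pull down the occupied orbital of the three-atom unit, and that the amide would pull down the empty orbital of the alkene. The barrier was therefore expected to lie somewhat above that of the unsubstituted parent pair. On the geometry, the forecaster argued that the carbon end of the three-atom unit should lead the attack on the methylene end. The carbon-carbon contact was therefore expected to be the closer of the two at the saddle point. The nitrogen-carbon contact was expected to be the more distant one, with the amide-bearing carbon still well away from the terminal nitrogen. Finally, the forecaster thought that a ring closure of this kind should release energy and should keep its new bonds long at the saddle point, so the saddle point was expected to come early.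

We turn to the optimised structures, and we begin with geometry. In the calculation the path has a single stage, and the reacting atoms form a ring of five atoms at the saddle point, which has a single imaginary frequency of 465i cm-1. Looking at the carbon-carbon contact, we find C7-C9 measuring 2.18 Å at the transition state. On this distance, the forecast of 2.25 Å for C7-C9 was 0.07 Å too long, which counts as a hit. For reference, the finished ring has C7-C9 measuring 1.54 Å at the product end of the path.

Next we move the marker to the nitrogen end. The saddle-point structure has N4-C2 measuring 2.23 Å at the transition state. The forecast of 2.55 Å for N4-C2 was 0.32 Å too long. In the finished ring we read N4-C2 measuring 1.48 Å at the product end of the path.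

How far have the two new bonds come? A word on terms before we answer: by bond order is meant the Wiberg bond order in the IAO basis, by charge the IAO charge, at B3LYP-D3(BJ)/def2-SVP. With that settled, C7-C9 has made 39% of its change in bond order at the transition state, and N4-C2 has made 33% of its change in bond order. We can also write that on average the two forming bonds stand at 36% of their change in bond order. As to where the saddle point lies along the path, the blind forecast that the transition state would be early holds: the saddle point is early.

What does it cost to get there? We need a convention for the energies: unless something else is named, an energy here is an electronic energy with zero-point energy at ωB97M-V/def2-TZVP on geometries from B3LYP-D3(BJ)/def2-SVP in the gas phase, and a barrier is counted from the separated molecules. Splitting the climb between the two molecules, we see that the 23.3 kcal/mol of electronic energy to distort partner A, the 8.5 kcal/mol of electronic energy to distort partner B and the electronic interaction energy of -21.8 kcal/mol between them add up to the barrier of 10.0 kcal/mol in electronic energy above the separated molecules at B3LYP-D3(BJ)/def2-SVP in the gas phase. For the whole reaction the calculation returns a reaction energy of -28.8 kcal/mol in electronic energy with zero-point energy between the separate, relaxed molecules of the two sides at ωB97M-V/def2-TZVP//B3LYP-D3(BJ)/def2-SVP in the gas phase. The last quantity for the board is the height of the saddle point itself, and here we obtain a barrier in electronic energy with zero-point energy above the separated molecules at ωB97M-V/def2-TZVP//B3LYP-D3(BJ)/def2-SVP in the gas phase that comes to 17.3 kcal/mol. Against this value, the blind forecast of 14.0 kcal/mol for the barrier in electronic energy with zero-point energy above the separated molecules at ωB97M-V/def2-TZVP//B3LYP-D3(BJ)/def2-SVP in the gas phase was 3.3 kcal/mol too low.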